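How high is the barrier of the step `C[c:3]1nc[cH:6][n:8][n:7]1.c1csc([C:2]#[CH:4])c1>>C[c:3]1nc[cH:6][cH:4][c:2]1-c1cccs1.[N:8]#[N:7]` at each of three levels of theory, on one set of geometries?

The bonds to be made are C3-C2 and C6-C4, and the bonds to be broken are C3-N7 and N8-C6. In the six-membered ring of `C[c:3]1nc[cH:6][n:8][n:7]1`, C3 carries the methyl group and C6 a hydrogen, and the two atoms are linked through N7 and N8 along one side of the ring. In `[CH:4]#[C:2]c1cccs1`, C2 carries the five-membered sulfur ring and C4 a hydrogen. N7 and N8 stay joined to each other and leave as `N#N`. What remains is `C[c:3]1nc[cH:6][cH:4][c:2]1-c1cccs1`, a six-membered ring with one nitrogen, in which the methyl-bearing C3 stands next to C2 and its sulfur ring. The step drawn here, read from left to right, is a Diels-Alder reaction of a triazine or pyridazine with an alkyne in which dinitrogen leaves in the same kinetic step. From the saddle point the path followed at this level leads down to the aromatic ring and dinitrogen and passes the bicyclic adduct's geometry without stopping at a minimum.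

Two matters are open. How high does the saddle point lie, and how far does that number differ from level to level? The saddle point and the minima on both sides were optimised at B3LYP-D3(BJ)/def2-SVP, and each other level here is a single point on those structures. The setting, unless another is named: electronic energy, B3LYP-D3(BJ)/def2-SVP, the gas phase, with a barrier measured from the separated molecules. The optimised structures give a barrier of 18.6 kcal/mol above the separated molecules, in electronic energy at B3LYP-D3(BJ)/def2-SVP in the gas phase. For the whole step, the calculation arrives at a reaction energy of -95.5 kcal/mol between the separate, relaxed molecules of the two sides, in electronic energy at B3LYP-D3(BJ)/def2-SVP in the gas phase.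

A single point on the same structures places the saddle point at a barrier of 22.1 kcal/mol above the separated molecules, in electronic energy at M06-2X/6-31G(d)//B3LYP-D3(BJ)/def2-SVP in the gas phase. The whole step comes to a reaction energy of -97.8 kcal/mol between the separate, relaxed molecules of the two sides, in electronic energy at M06-2X/6-31G(d)//B3LYP-D3(BJ)/def2-SVP in the gas phase. Set beside the first barrier, from B3LYP-D3(BJ)/def2-SVP to M06-2X/6-31G(d)//B3LYP-D3(BJ)/def2-SVP the barrier, counted from the separated molecules, rises by 3.5 kcal/mol; both barriers are in electronic energy in the gas phase.

One more single point on those structures places the saddle point at a barrier of 23.3 kcal/mol above the separated molecules, in electronic energy at ωB97X-D/def2-SVP//B3LYP-D3(BJ)/def2-SVP in the gas phase. The whole step comes to a reaction energy of -97.8 kcal/mol between the separate, relaxed molecules of the two sides, in electronic energy at ωB97X-D/def2-SVP//B3LYP-D3(BJ)/def2-SVP in the gas phase. Set beside the first barrier once more, from B3LYP-D3(BJ)/def2-SVP to ωB97X-D/def2-SVP//B3LYP-D3(BJ)/def2-SVP the barrier, counted from the separated molecules, rises by 4.7 kcal/mol; both barriers are in electronic energy in the gas phase.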